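What does it take to get from the left side to the right side of `COC[C:11]1=[C:8](C)[C@H:10]2[N:1]=[N:4][C@:3]1(C)[N:5]=[N:6]2>>COC[c:11]1[c:3](C)[n:4][n:1][cH:10][c:8]1C.[N:6]#[N:5]`, and what does the top of the climb look like?

The forecaster's first thought on seeing the structures was that a dinitrogen unit should leave a bicyclic azo compound. You can follow that thought with a pencil. Walk around the ring and you meet C3, N4, N1, C10, C8 and C11, which makes six atoms, with a double bond between C11 and C8 and another between N1 and N4. Two doubly bonded nitrogen atoms, N5 and N6, form a bridge across that ring from C3 to C10. C3 is bonded to N4, C11, N5 and a methyl group, so it carries no hydrogen. C10 is bonded to N1, C8, N6 and a hydrogen. C8 carries a methyl group, and C11 carries the methoxymethyl group. The bridge is held by two single bonds, C3-N5 and N6-C10, and those are the bonds that must break. Then N5 and N6 leave as `N#N`, and the six ring atoms stay behind as `COCc1c(C)cnnc1C`.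

As drawn, from left to right, this step is a retro-Diels-Alder loss of dinitrogen from the bicyclic adduct of an azine and an alkyne.

The forecaster reasoned that the driving force should be enormous. It argued that a bicycle with two weak azo bridges would become a very stable ring plus a very stable diatomic molecule. It expected a low barrier because the transition state should already enjoy much of the stabilisation of that ring. The leaving azo group should also look much like dinitrogen already. With a low barrier and a strongly downhill step, the transition state should come early. Both carbon-nitrogen distances should be only moderately stretched from their single-bond values.

Now let us open the calculation and take one question at a time. Here the level is B3LYP-D3(BJ)/def2-TZVP//B3LYP-D3(BJ)/def2-SVP in the gas phase, energies are told in electronic energy and a barrier is measured from the minimum at the reactant end of the path, save where something else is named. The change from the reactant to the two products comes with a reaction energy of -65.4 kcal/mol in electronic energy between the minima at the two ends of the path at B3LYP-D3(BJ)/def2-TZVP//B3LYP-D3(BJ)/def2-SVP in the gas phase. How high is the climb on the way there? The calculation gives a barrier that comes to 0.7 kcal/mol in electronic energy above the minimum at the reactant end of the path at B3LYP-D3(BJ)/def2-TZVP//B3LYP-D3(BJ)/def2-SVP in the gas phase. The blind forecast of 14.0 kcal/mol for the barrier in electronic energy above the minimum at the reactant end of the path at B3LYP-D3(BJ)/def2-TZVP//B3LYP-D3(BJ)/def2-SVP in the gas phase came out 13.3 kcal/mol too high.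

Now look at the top of the path, a saddle point with a single imaginary frequency of 422i cm-1. Take the bond from the methyl-bearing bridgehead C3 to N5. The optimised structures have a C3-N5 distance of 1.53 Å at the reactant end of the path and a C3-N5 distance of 1.70 Å at the transition state. The forecast of 2.15 Å for C3-N5 came out 0.45 Å too long. On the side of C10, the bridgehead with the hydrogen, the path has an N6-C10 distance of 1.52 Å at the reactant end of the path and an N6-C10 distance of 1.68 Å at the transition state. The forecast of 2.05 Å for N6-C10 came out 0.37 Å too long.

Set the two bonds side by side. C3-N5 at the transition state, 1.70 Å, and N6-C10, 1.68 Å, are about the same. Over the top of the path, C3-N5 makes up 50% of the stretching of the two breaking bonds in the imaginary mode, and N6-C10 makes up 50% of the stretching of the two breaking bonds in the imaginary mode. Seen from end to end, the path has a single stage, and along the path C3-N5 and N6-C10 change together.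

Now for a look inside the bonds. Charges are IAO charges and bond orders are Wiberg bond orders in the IAO basis, at B3LYP-D3(BJ)/def2-SVP. One nitrogen atom of the bridge carries -0.09 e on N5 at the reactant end of the path and -0.07 e on N5 at the transition state. Its partner carries -0.09 e on N6 at the reactant end of the path and -0.05 e on N6 at the transition state. Around the departing bridge, the saddle point has C3-N5 with a bond order of 0.69 and N6-C10 with a bond order of 0.72, with N5-N6 with a bond order of 2.20 between them. The leaving azo group thus looks less like dinitrogen than the forecaster expected. The ring around C3 has C3-N4 with a bond order of 1.03 and C3-C11 with a bond order of 1.06. Around C10 the ring has C10-N1 with a bond order of 1.05 and C10-C8 with a bond order of 1.07. The two ring bonds drawn double in the reactant stand as N1-N4 with a bond order of 1.82 and C11-C8 with a bond order of 1.67.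

How far along is all this at the top? The saddle point has a synchronicity of 0.97 at the transition state, and C3-N5 and N6-C10 are about equally far along at the transition state. C3-N5 stands at 24% of its change in bond order at the transition state, and N6-C10 stands at 22% of its change in bond order. The two breaking bonds have made 23% of their change in bond order on average, and the blind forecast that the transition state would be early holds: this is an early transition state.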